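How high is the barrier of this step? `[CoH:1]<-1(<-[P:2](C)(C)C)(<-[C-:5]#[O+])(<-[C-]#[O+])<-[CH2:4]=[CH:3]1[C@]1(C)C[C@H]2[C@](C)(CC1)[C@H]1C[C@H](O)C=C3[C@@]1(C)[C@H](C2)[C@H]3O>>[Co:1](<-[C-]#[O+])(<-[C-:5]#[O+])([C@H:3]([C@@]1(C[C@@H]2C[C@@H]3[C@H](C4=C[C@H](C[C@@H]([C@@]43C)[C@]2(CC1)C)O)O)C)[CH3:4])<-[P:2](C)(C)C`

The change drawn is an insertion of an alkene into a cobalt-hydrogen bond that gives the branched alkyl. On the drawing H1 sits on Co1 and the alkene C3-C4 is held side-on, with C3 bonded to a ring carbon that also carries a methyl group, part of a polycyclic cage with hydroxyl groups. At the start Co1 holds trimethylphosphine and two carbon monoxide ligands. C4-H1 forms while Co1-H1 and Co1-C4 turn into an agostic contact. This is a single step of the cycle, from a complex taken as formed. On Co1, P2 starts beside H1, and at the end it still stands beside H1. The source of both energies and geometries is a neural network potential named OrbMol v2; OrbMol v2 was fitted to ωB97M-V/def2-TZVPD, and a small network trained at that level on similar steps corrected geometries and energies alike. All three points were treated with paired spins, as a singlet.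

The forecaster had the drawing, the kind of step, the method and a note on the starting form, but no number. The forecaster reasoned that the start was a saturated cobalt hydride with a strongly donating phosphine beside H1 and carbonyls accepting electron density. It judged that moving the hydride would strip away the side-on hold of the alkene and leave an electron-poor alkyl, which could win back only part of the loss through an agostic contact from the new methyl group on C3. The forecaster expected an uphill step, reasoning that the new carbon-hydrogen and cobalt-carbon bonds repaid much of what was lost but not all, and that cobalt on C3 added strain beside the adjacent quaternary ring carbon. The forecaster added to the barrier the cost of turning the alkene into line with the bond from Co1 to H1, a turn that it thought would weaken back-donation and push the cage toward the phosphine or carbonyls. It held the migration itself to be easy on cobalt, the spherical orbital of the hydrogen bonding well in both directions, apart from some cost from the crowded branched geometry. It pictured a fairly late saddle point that stayed compact, with H1 bridging Co1 and C4, well on its way toward C4, and Co1-H1 stretched only a little.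

Counting starts at the first minimum, with gas-phase electronic energy. The computation shows an 11.4 kcal/mol barrier. The barrier comes from one initial conformer. One arrangement of the ligands was computed, and no other reactive group of the molecule was tested. For the barrier the forecast stood at 13.0 kcal/mol, 1.6 kcal/mol too high. The step ends 3.1 kcal/mol above its start, which leaves an activation barrier of 8.3 kcal/mol for the way back. On the end minus the start the forecaster said 9.0 kcal/mol, which is 5.9 kcal/mol too high.

The alkene starts turned across the bond from Co1 to H1 and has not fully lined up at the saddle point. C4-H1 goes from 1.62 Å at the top to 1.16 Å at the finish, and the forecast of 1.62 Å for C4-H1 at the saddle met the computed value. At the outset Co1-H1 is 1.46 Å, at the top 1.50 Å, at the finish 1.74 Å, and the forecast of 1.55 Å for Co1-H1 in the transition structure ended up 0.05 Å too long. Co1-C4 reads 2.09 Å at the top, against 2.06 Å at the outset and 2.19 Å at the finish. Co1-C3 is 2.07 Å at the top and 1.96 Å at the finish, and C3-C4 passes from 1.40 Å through 1.41 Å at the top to 1.51 Å. Co1-C5 is 1.80 Å at the outset, 1.76 Å at the top and 1.76 Å at the finish. At the top the angle Co1-H1-C4 comes to 84°, and the angle C3-Co1-H1 is 86° at the top. It is not drawn, but at the end H1 and C4 are still held by Co1, an agostic contact. The electronic energies hold no zero-point energy, and a hydrogen moves in this step. The calculation did not choose which carbon ends on cobalt; the drawing set it.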